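Which bonds have to be made and broken in `CCC[n:5]1[n:1][n:9][c:2](-c2ccccc2)[n:3]1>>CCC[N-:5][N+:3]#[C:2]c1ccccc1.[N:1]#[N:9]`?

As drawn, from left to right, this step is a loss of dinitrogen from a 2,5-disubstituted tetrazole to a nitrile imine.

Two bonds break, C2-N9 and N5-N1, and no bond forms between atoms that were apart. Two further ring bonds, C2-N3 and N1-N9, stay in place and change their order. The step has one reactant and two products.

What is the starting molecule? It is `CCC[n:5]1[n:1][n:9][c:2](-c2ccccc2)[n:3]1`, a tetrazole: a five-membered ring of four nitrogen atoms and one carbon atom. Going round the ring, the atoms run N5, N1, N9, C2, N3 and back to N5. As drawn, the molecule carries no formal charge.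

What sits at the reacting atoms? An unbranched propyl chain stands on N5, joined through its methylene end. A phenyl ring stands on C2. N1, N9 and N3 carry no substituent. In the ring, C2 lies between N9 and N3, and N5 lies between N1 and N3.

Which atoms leave? N1 and N9 are neighbours in the ring. The two breaking bonds are the ones that tie this pair to the other three ring atoms, and the pair departs as `[N:1]#[N:9]`, with N1-N9 drawn as a triple bond and no formal charge.

What remains of the ring? The open chain `CCC[N-:5][N+:3]#[C:2]c1ccccc1` remains, held by the one ring bond that is left unchanged. New in it are the triple bond C2-N3, a formal positive charge on N3 and a formal negative charge on N5, which bears the propyl chain. The phenyl ring stays on C2.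

Electronic energies in the gas phase, barriers from the minimum at the reactant end of the path; both levels on geometries from B3LYP-D3(BJ)/def2-SVP.

At B3LYP-D3(BJ)/def2-SVP this step's barrier is 44.3 kcal/mol, at ωB97M-V/def2-TZVP 52.2 kcal/mol: a move by +7.9 kcal/mol. Of its class 40 steps are computed alike: for them that move has a median of +7.5 kcal/mol, and eight of ten lie between +7.2 kcal/mol and +7.8 kcal/mol: this step lies over the upper end of that span. What to allow for on a next step of this class computed alike: 0.3 kcal/mol around the barrier at B3LYP-D3(BJ)/def2-SVP with the class's median added, as in eight of ten or more of these steps. Held against this step: the sum, 51.8 kcal/mol, lies 0.4 kcal/mol from the barrier at ωB97M-V/def2-TZVP, 52.2 kcal/mol: outside the allowance.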